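Let us begin with what the forecaster could see, and what not. It could see the two drawn structures, the reactant `[H]/N=[C:7](\C[O:4][CH3:5])[N:1](C)C` and the product `[H]/N=[C:7](\C[O-:4])[N+:1](C)(C)[CH3:5]`. It was told which bonds change, and at which level and in which medium the answer was wanted. It saw no energy, no length and no bond order of the calculation.

What do the structures say by themselves? You have an amidine carbon, C7, that carries the dimethylamino nitrogen N1 on one side and a methylene group on the other. The methylene group leads on to the ether oxygen O4, and O4 carries the methyl carbon C5. In the product that methyl group sits on N1. So C5-N1 forms and C5-O4 breaks. As drawn, N1 ends with a formal positive charge and O4 with a formal negative one. Count the reacting ring with me: N1, C7, the methylene carbon, O4 and C5, which makes five atoms.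

How did the forecaster go on from there? The forecaster reasoned that a ring of this size would not allow the incoming nitrogen, the migrating carbon and the leaving oxygen to line up. It expected the bent line of attack to push the barrier up. The forecaster argued that the lone pair of N1 is shared with C7 and the imine nitrogen, and that N1 should therefore attack weakly. It thought that the making of the ammonium centre would cost this sharing as well. The forecaster judged that the separated charges would find no support in the given medium, and that the alkoxide oxygen would be reluctant to leave. From such a costly product it expected a late transition state. It pictured a forming bond that would already be the shorter of the two. It expected the breaking bond to be stretched past its midpoint.

Now to the calculation, geometry first. Where is the methyl group at the saddle point? The calculation gives 2.03 Å for C5-N1 and 2.14 Å for C5-O4 at the transition state. For scale, it gives C5-O4 measuring 1.41 Å at the reactant end of the path and C5-N1 measuring 1.51 Å at the product end of the path. As for the course of the transfer, the path has a single stage.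

How far have the two bonds changed there? A word on terms: by bond order is meant the Wiberg bond order in the IAO basis, by charge the IAO charge. The calculation finds that C5-N1 stands at 50% of its change in bond order at the transition state, and that C5-O4 stands at 62% of its change in bond order. For the pair, the two forming and breaking bonds have made 56% of their change in bond order on average. And the charge on the leaving oxygen? The calculation gives -0.38 e on O4 at the reactant end of the path and -0.62 e on O4 at the transition state.

Now you need the energies, and a convention for them: what follows is electronic energy at B3LYP-D3(BJ)/def2-SVP in the gas phase wherever nothing else is named, with each barrier counted from the minimum at the reactant end of the path. How high is the climb? The calculation gives a barrier of 77.5 kcal/mol in electronic energy above the minimum at the reactant end of the path at B3LYP-D3(BJ)/def2-SVP in the gas phase. For the two ends it gives a reaction energy of 46.1 kcal/mol in electronic energy between the minima at the two ends of the path at B3LYP-D3(BJ)/def2-SVP in the gas phase.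

That leaves the verdicts, item by item. On the new bond to nitrogen: the blind forecast of 1.97 Å for C5-N1 at the transition state came out 0.06 Å too short, which counts as a hit. On the bond to oxygen: the forecast of 2.06 Å for C5-O4 came out 0.08 Å too short, which counts as a hit. On the position of the saddle point along the path: the blind forecast that the transition state would be late does not hold: this is a central transition state. On the height of the barrier: the blind forecast of 48.0 kcal/mol for the barrier in electronic energy above the minimum at the reactant end of the path at B3LYP-D3(BJ)/def2-SVP in the gas phase came out 29.5 kcal/mol too low.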